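I start with what the forecaster could see. It had the two drawn molecules, the list of bonds that change, the method and the question. It had no energy, no length and no bond order from any calculation. I put myself in the same seat and read the drawings.

The whole step is `F/[CH:6]=[CH:7]/[CH:5]=[CH2:4].O=C(C(F)(F)F)[CH:9]=[CH2:8]>>O=C(C(F)(F)F)[C@H:9]1[C@@H:6](F)[CH:7]=[CH:5][CH2:4][CH2:8]1`. To name the two molecules: partner A is `[CH2:4]=[CH:5]/[CH:7]=[CH:6]/F`, which bears C4, C5, C6 and C7, and partner B is `[CH2:8]=[CH:9]C(=O)C(F)(F)F`, which bears C8 and C9. In partner A the fluorine stands on C6, and C4 is a plain methylene end. In partner B the trifluoroacetyl group stands on C9, and C8 is the free methylene end. Two bonds form. C4-C8 forms, and C6-C9 forms, so a ring closes. The product is a six-membered carbocycle, `O=C([C@@H:9]1[CH2:8][CH2:4][CH:5]=[CH:7][C@@H:6]1F)C(F)(F)F`. In it C4-C5 drops to a single bond. C7-C6 drops to a single bond, and C8-C9 drops to a single bond. C5-C7 rises to a double bond. The reacting atoms form a ring of six atoms at the saddle point, in the endo arrangement.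

Now the forecaster's line of thought. The forecaster reasoned that the trifluoroacetyl group pulls electron density away from C8. It thought C8 would be the best electrophilic site of its molecule. It reasoned that C4 should be the most nucleophilic terminus of the fluorinated chain. From this pairing it expected C4-C8 to be the shorter of the two forming bonds at the saddle point. It expected C6-C9 to be the longer one, since both of its carbons carry substituents in the forecaster's view. The forecaster argued that strong activation and a large release of energy should put the saddle point early. It expected both forming bonds to be long there compared with finished single bonds. On the barrier, the forecaster assumed that joining two molecules into one would add a cost in free energy on top of the electronic climb. It weighed the activation by the trifluoroacetyl group against a mild deactivation that it expected from the fluorine on C6.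

I turn to the optimised geometry, one bond at a time. The saddle point has C4-C8 at 2.03 Å at the transition state. The forecast of 2.10 Å for C4-C8 was 0.07 Å too long, which counts as a hit. The other contact comes next: the same structure shows C6-C9 at 2.74 Å. For this distance, the forecast of 2.65 Å for C6-C9 was 0.09 Å too short, which counts as a hit. Both bonds end alike, with C4-C8 at 1.54 Å at the product end of the path and C6-C9 at 1.54 Å.

How far have the bonds come? A word on definitions: charges are IAO charges and bond orders are Wiberg bond orders in the IAO basis, at B3LYP-D3(BJ)/def2-SVP. By that count C4-C8 has covered 47% of the way to its product bond order at the transition state, and C6-C9 has covered 14% of the way to its product bond order. On average the two forming bonds stand at 31% of their change in bond order. As to where the saddle point sits on the path, the blind forecast that the transition state would be early holds: this is an early transition state.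

What is left is the height. The convention before anything else: what follows is free energy (harmonic, 1 atm) at M06-2X/def2-TZVP on geometries from B3LYP-D3(BJ)/def2-SVP in the gas phase wherever nothing else is named, with each barrier counted from the separated molecules. I look at the electronic climb and its parts: the 15.3 kcal/mol of electronic energy to distort partner A, the 11.4 kcal/mol of electronic energy to distort partner B and the electronic interaction energy of -22.2 kcal/mol between them add up to the barrier of 4.5 kcal/mol in electronic energy above the separated molecules at B3LYP-D3(BJ)/def2-SVP in the gas phase. Then the quantity that was asked for. The calculation gives a 26.8 kcal/mol barrier in free energy (harmonic, 1 atm) above the separated molecules at M06-2X/def2-TZVP//B3LYP-D3(BJ)/def2-SVP in the gas phase. The blind forecast of 24.0 kcal/mol for the barrier in free energy (harmonic, 1 atm) above the separated molecules at M06-2X/def2-TZVP//B3LYP-D3(BJ)/def2-SVP in the gas phase was 2.8 kcal/mol too low.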